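From `CC[N:6]=[N+:5]=[N-:9].CCS(=O)(=O)[C:7]#[N:1]>>CCS(=O)(=O)[c:7]1[n:6](CC)[n:5][n:9][n:1]1`, the bonds to be made are N6-C7 and N9-N1, and no link between two atoms is broken. As drawn, from left to right, this step is a 1,3-dipolar cycloaddition of an organic azide to a cyano group. The azide `CC[N:6]=[N+:5]=[N-:9]` is a chain of three nitrogen atoms: N6 carries an ethyl group and is doubly bonded to N5, which bears a formal positive charge and is doubly bonded to N9, which bears a formal negative charge. The partner `CCS(=O)(=O)[C:7]#[N:1]` is a sulfonyl cyanide: C7 carries a sulfonyl group, itself bearing an ethyl group, and is triply bonded to N1, a terminal nitrogen. The new N6-C7 bond joins the ethyl-bearing end of the azide to the sulfonyl-bearing carbon, and the new N9-N1 bond joins the negatively charged end of the azide to the nitrogen of the cyano group. The product `CC[n:6]1[n:5][n:9][n:1][c:7]1S(=O)(=O)CC` is a tetrazole, a five-membered ring of four nitrogen atoms and one carbon atom. Its ring runs C7, N6, N5, N9, N1. The triple bond C7-N1 is gone, and in its place C7 and N1 are neighbours in the ring. The ethyl group on N6 and the sulfonyl group on C7 stand on adjacent ring atoms, and the product as drawn carries no formal charges. The comparison is of electronic energies in the gas phase; the two levels differ in how the energy is computed, not in the structures: the geometries are those of B3LYP-D3(BJ)/def2-SVP; by reaction energy is meant the difference between the separate, relaxed molecules of the two sides. The reaction energy of this step is -38.2 kcal/mol at B3LYP/def2-SVP, -45.6 kcal/mol at B3LYP-D3(BJ)/def2-SVP; the shift is -7.4 kcal/mol. In this class, with 31 steps counted, the median shift is -6.8 kcal/mol and eight of ten fall between -8.5 kcal/mol and -5.7 kcal/mol; this step is among those counted and lies inside that span. For a further step of this class, the reaction energy at B3LYP-D3(BJ)/def2-SVP is estimated as the one at B3LYP/def2-SVP less 6.8 kcal/mol; 1.7 kcal/mol is the margin, that span's farthest reach from its median; the margin tells how well the one level can stand in for the other in this class, not how accurate either is. Worked on this step, -38.2 kcal/mol less 6.8 kcal/mol makes -45.0 kcal/mol; the value computed at B3LYP-D3(BJ)/def2-SVP is -45.6 kcal/mol, a gap of 0.6 kcal/mol, inside the margin; without the median shift the two values lie 7.4 kcal/mol apart.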